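Let me look at what is drawn. `[CH2:11]=[CH:2][CH2:1][O:10][c:8]1cc[c:6](-c2cccc(Cl)c2)[cH:5][cH:3]1` carries the allyl group on O10, and O10 sits on the ring carbon C8. C3 is the ring carbon next to C8 and holds a hydrogen. C5 lies next to C3, and C6, next to C5, bears the chlorophenyl group across the ring from C8. The allyl chain runs C1, C2, C11, with the double bond between C2 and C11. In `[CH2:1]=[CH:2][CH2:11][C@H:3]1[CH:5]=[C:6](c2cccc(Cl)c2)C=C[C:8]1=[O:10]` the chain hangs on C3 through C11.

I can write the changes now. C3-C11 forms and O10-C1 breaks. C8-O10 rises to a double bond. C1-C2 and C5-C6 rise to double bonds too. C2-C11 drops to a single bond. C3-C8 and C3-C5 drop to single bonds. The transition state has a six-membered ring in a boat shape, and a bond that changes lies outside it.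

What should that cost? The forecaster reasoned that a boat should cost more than a chair. It expected the chlorophenyl group to be too remote to move the barrier much. It reasoned that the new carbonyl and the new carbon-carbon bond should roughly offset the broken carbon-oxygen bond and the lost ring stabilisation. It expected the product to lie below the ether.

Time for the calculation. Energies are given in electronic energy at ωB97M-V/def2-TZVP//B3LYP-D3(BJ)/def2-SVP in the gas phase, unless something else is named, and a barrier is counted from the reactant at its lowest located minimum. For the saddle point I get a barrier in electronic energy above the reactant at its lowest located minimum at ωB97M-V/def2-TZVP//B3LYP-D3(BJ)/def2-SVP in the gas phase that comes to 45.4 kcal/mol. On that climb, the blind forecast of 38.0 kcal/mol for the barrier in electronic energy above the reactant at its lowest located minimum at ωB97M-V/def2-TZVP//B3LYP-D3(BJ)/def2-SVP in the gas phase came out 7.4 kcal/mol too low. The step itself carries a reaction energy of 9.7 kcal/mol in electronic energy between the separate, relaxed molecules of the two sides at ωB97M-V/def2-TZVP//B3LYP-D3(BJ)/def2-SVP in the gas phase. The blind forecast of -4.0 kcal/mol for the reaction energy in electronic energy between the separate, relaxed molecules of the two sides at ωB97M-V/def2-TZVP//B3LYP-D3(BJ)/def2-SVP in the gas phase came out 13.7 kcal/mol too low.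

Now I walk through the kinds of energy, starting from that bare electronic figure. The first stop is a barrier in electronic energy with zero-point energy above the reactant at its lowest located minimum at ωB97M-V/def2-TZVP//B3LYP-D3(BJ)/def2-SVP in the gas phase that comes to 43.5 kcal/mol. The enthalpy of activation is the enthalpy of the saddle point minus that of the reactant, the heat needed to reach it at constant pressure. Here I write down a barrier in enthalpy above the reactant at its lowest located minimum at ωB97M-V/def2-TZVP//B3LYP-D3(BJ)/def2-SVP in the gas phase that comes to 43.4 kcal/mol. Then comes a barrier in free energy (harmonic, 1 atm) above the reactant at its lowest located minimum at ωB97M-V/def2-TZVP//B3LYP-D3(BJ)/def2-SVP in the gas phase that comes to 44.2 kcal/mol. The standard state is the next thing to settle, and I note a barrier in free energy (harmonic, 1 M) above the reactant at its lowest located minimum at ωB97M-V/def2-TZVP//B3LYP-D3(BJ)/def2-SVP in the gas phase that comes to 44.2 kcal/mol. The low modes are next, with a barrier in free energy (low modes after Grimme, 1 atm) above the reactant at its lowest located minimum at ωB97M-V/def2-TZVP//B3LYP-D3(BJ)/def2-SVP in the gas phase that comes to 43.9 kcal/mol. The final entry on this ladder is a barrier in free energy (low modes after Grimme, 1 M) above the reactant at its lowest located minimum at ωB97M-V/def2-TZVP//B3LYP-D3(BJ)/def2-SVP in the gas phase that comes to 43.9 kcal/mol.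

Now I change the method and keep the geometries. Keeping the structures of the saddle point and of the minima on both sides as B3LYP-D3(BJ)/def2-SVP gave them, the barrier in electronic energy above the reactant at its lowest located minimum in the gas phase is 38.1 kcal/mol at B3LYP-D3(BJ)/def2-SVP, 39.6 kcal/mol at B3LYP/6-31G(d), 35.8 kcal/mol at B3LYP-D3(BJ)/def2-TZVP, 46.9 kcal/mol at ωB97X-D/def2-SVP and 45.4 kcal/mol at ωB97M-V/def2-TZVP. Against the geometry's own level, in electronic energy in the gas phase, the change from B3LYP-D3(BJ)/def2-SVP to B3LYP/6-31G(d)//B3LYP-D3(BJ)/def2-SVP raises the barrier, counted from the reactant at its lowest located minimum, by 1.5 kcal/mol. Next, in electronic energy in the gas phase, the change from B3LYP-D3(BJ)/def2-SVP to B3LYP-D3(BJ)/def2-TZVP//B3LYP-D3(BJ)/def2-SVP lowers the barrier, counted from the reactant at its lowest located minimum, by 2.3 kcal/mol. Then in electronic energy in the gas phase, the change from B3LYP-D3(BJ)/def2-SVP to ωB97X-D/def2-SVP//B3LYP-D3(BJ)/def2-SVP raises the barrier, counted from the reactant at its lowest located minimum, by 8.8 kcal/mol.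

Solvent comes at the end, and I take each shift in turn. Going from the gas phase to a conductor-like polarizable continuum model of acetonitrile at B3LYP-D3(BJ)/def2-SVP, in electronic energy, lowers the barrier, counted from the reactant at its lowest located minimum, by 2.2 kcal/mol. Alongside it, going from the gas phase to the SMD (solvation model based on density) continuum model of acetonitrile at B3LYP-D3(BJ)/def2-SVP, in electronic energy, lowers the barrier, counted from the reactant at its lowest located minimum, by 1.6 kcal/mol. Then going from the gas phase to a conductor-like polarizable continuum model of toluene at B3LYP-D3(BJ)/def2-SVP, in electronic energy, lowers the barrier, counted from the reactant at its lowest located minimum, by 1.2 kcal/mol. Finally, going from the gas phase to the SMD (solvation model based on density) continuum model of toluene at B3LYP-D3(BJ)/def2-SVP, in electronic energy, moves the barrier, counted from the reactant at its lowest located minimum, by 0.8 kcal/mol, which counts as about the same.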